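How much of the new ring exists at the top of the climb? Let us put the step on the board and read it from left to right: `CC(=O)[C:1]#[N+:6][S-:3].c1coc([C:8]#[N:9])n1>>CC(=O)[c:1]1[n:6][s:3][c:8](-c2ncco2)[n:9]1`. The step drawn here, read from left to right, is a 1,3-dipolar cycloaddition of a nitrile sulfide to a nitrile. Partner A is `CC(=O)[C:1]#[N+:6][S-:3]`, which bears C1, S3 and N6, and partner B is `[N:9]#[C:8]c1ncco1`, which bears C8 and N9.

Now we read the labels. In partner A, C1 and S3 both sit on N6, with a formal positive charge on N6 and a formal negative charge on S3. C1 carries the acetyl group. In partner B, C8 and N9 make up the cyano group, and C8 carries the oxazole ring. Two bonds form, C1-N9 and S3-C8, and these close a new ring. C1-N6 and N9-C8 are drawn as triple bonds on the left, and on the right both stand inside that ring, next to the two new bonds.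

That leaves us several open questions. How far apart are the reacting atoms at the saddle point? How far has each new bond come there, and what remains of the two triple bonds? Which partner gives electrons? What does it cost to bend each partner into shape?

Let us begin with the distances. The optimised structure at the saddle point has C1-N9 at 2.21 Å and S3-C8 at 2.54 Å at the transition state. For comparison, we write down a C1-N9 distance of 1.37 Å at the product end of the path and an S3-C8 distance of 1.75 Å.

To turn distances into progress we need a convention: the charges are IAO charges and the bond orders are of Wiberg's kind, in the IAO basis, at B3LYP-D3(BJ)/def2-SVP. How do the two new bonds compare? The bond order of C1-N9 at the transition state, 0.23, and that of S3-C8, 0.26, are about the same. On the same board, C1-N9 has made 18% of its change in bond order at the transition state, and S3-C8 has made 23% of its change in bond order. The drawn triple bonds stand at a C1-N6 bond order of 2.20 and an N9-C8 bond order of 2.55. This is an early transition state. Across the saddle point the calculation has a single imaginary frequency of 254i cm-1, and the path runs in one stage.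

Next, the electrons. At the saddle point, partner A has given up 0.14 e of charge at the transition state, and partner B has taken up 0.14 e of charge at the transition state.

Before we write any energies, we fix the ground rules: the level is PBE0-D3(BJ)/def2-SVP//B3LYP-D3(BJ)/def2-SVP in the gas phase and the energies are given in electronic energy, unless something else is named; a barrier is counted from the complex of the two partners. We turn to the frontier orbitals of the separate partners, where the gap from the HOMO of partner A to the LUMO of partner B at B3LYP-D3(BJ)/def2-SVP, 4.5 eV, is smaller than the gap from the HOMO of partner B to the LUMO of partner A at B3LYP-D3(BJ)/def2-SVP, 5.0 eV.

What is the price of bending the two molecules? The electronic distortion energy of partner A at B3LYP-D3(BJ)/def2-SVP in the gas phase, 12.4 kcal/mol, is larger than that of partner B, 6.2 kcal/mol. Opposite that cost we write an electronic interaction energy of -18.0 kcal/mol between the two distorted partners at the transition state at B3LYP-D3(BJ)/def2-SVP in the gas phase.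

So how high is the climb? The calculation gives a barrier in electronic energy above the complex of the two partners at PBE0-D3(BJ)/def2-SVP//B3LYP-D3(BJ)/def2-SVP in the gas phase that comes to 7.6 kcal/mol. And where does the step end? On the board, the last entry is a -60.5 kcal/mol reaction energy in electronic energy between the minima at the two ends of the path at PBE0-D3(BJ)/def2-SVP//B3LYP-D3(BJ)/def2-SVP in the gas phase.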